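Look at the two alcohols as drawn, `COC[C@@H:6]([CH3:3])[OH:7]` and `[CH3:3][C@@H:6]([OH:7])CC(N)=O`. In each of them C6 carries a hydroxyl group, O7 with H7, a methyl group, C3, and a methylene arm. What has to happen? Take the methoxymethyl member, `COC[C@H:6]([OH:7])[CH3:3]>>COC[CH:6]=[O:7].[CH4:3]`. C6-C3 breaks, O7-H7 breaks, C3-H7 forms, and methane leaves an aldehyde. The four reacting atoms close a ring of four atoms at the transition state. Where does the one change sit? On the far side of the methylene arm of C6: a methoxy group in one member, a primary amide group in the other. It stands next to a reacting atom, on none of them.

What would you say with only the structures in hand? The forecaster reasoned that neither group touches the reacting atoms and that their pull through the methylene should be alike. It thought the difference would lie in the reactant minimum. The forecaster pictured the amide oxygen gripping H7 firmly, and it thought the ether oxygen would reach H7 only weakly. That contact was expected to vanish at the transition state in both members. The forecaster concluded that the carbamoylmethyl reactant would have to give up the greater stabilisation. It also thought the ether oxygen might help the growing carbonyl at C6 a little. The methoxymethyl member was therefore expected to have the lower barrier.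

A word on conventions: energies are given in electronic energy at ωB97M-V/def2-TZVP//B3LYP-D3(BJ)/def2-SVP in the gas phase, unless something else is named, and a barrier is counted from the minimum at the reactant end of the path. On which member comes out below: the blind forecast that the methoxymethyl member would have the lower barrier does not hold: the barrier in electronic energy above the minimum at the reactant end of the path at ωB97M-V/def2-TZVP//B3LYP-D3(BJ)/def2-SVP in the gas phase for the methoxymethyl member, 89.2 kcal/mol, is higher than that for the carbamoylmethyl member, 87.5 kcal/mol. In the calculation, the barrier in electronic energy above the minimum at the reactant end of the path at ωB97M-V/def2-TZVP//B3LYP-D3(BJ)/def2-SVP in the gas phase of the carbamoylmethyl member lies 1.7 kcal/mol below that of the methoxymethyl member. The blind forecast of 2.0 kcal/mol for the gap by which the methoxymethyl member would lie below the other, both barriers taken in electronic energy above the minimum at the reactant end of the path at ωB97M-V/def2-TZVP//B3LYP-D3(BJ)/def2-SVP in the gas phase, came out 3.7 kcal/mol too large.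

Now look at each transition state, and note that the bond orders are of Wiberg's kind, in the IAO basis and the charges are IAO charges, at B3LYP-D3(BJ)/def2-SVP. The varied group hangs on C6. Which bond do you ask about at once? The carbon-carbon bond to the methyl group: the share of its change in bond order that C6-C3 has made at the transition state of the methoxymethyl member, 55%, and the share of its change in bond order that C3-C6 has made at the transition state of the carbamoylmethyl member, 53%, are about the same. Next the hydroxyl bond, where the share of its change in bond order that O7-H7 has made at the transition state of the methoxymethyl member, 74%, and that at the transition state of the carbamoylmethyl member, 74%, are about the same. For the new bond to the methyl carbon, the share of its change in bond order that C3-H7 has made at the transition state of the methoxymethyl member, 30%, and that at the transition state of the carbamoylmethyl member, 31%, are about the same. Within each member you can rank some of these: at the transition state of the methoxymethyl member, C3-H7 is less advanced than O7-H7, and at the transition state of the methoxymethyl member, C6-C3 is further along than C3-H7. For the amide, O7-H7 is further along than C3-H7 at the transition state of the carbamoylmethyl member, and at the transition state of the carbamoylmethyl member, C3-H7 is less advanced than C3-C6. As for position along the path, the transition state is central in both members.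

What charge sits on the carbon bearing the varied arm? Here the charge on C6 at the transition state of the methoxymethyl member, 0.23 e, and that at the transition state of the carbamoylmethyl member, 0.24 e, are about the same. On its oxygen neighbour, the charge on O7 at the transition state of the methoxymethyl member, -0.64 e, and that at the transition state of the carbamoylmethyl member, -0.66 e, are about the same. And where does the step end? The optimised end points show that the reaction energy in electronic energy between the minima at the two ends of the path at ωB97M-V/def2-TZVP//B3LYP-D3(BJ)/def2-SVP in the gas phase for the methoxymethyl member, 10.8 kcal/mol, and that for the carbamoylmethyl member, 11.0 kcal/mol, are about the same.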